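Which bonds are made and which change in `[CH:4]#[N+:5][NH-:2].COC[CH:1]=[CH2:3]>>COC[C@H:1]1[CH:4]=[N:5][NH:2][CH2:3]1`?

The step drawn here, read from left to right, is a 1,3-dipolar cycloaddition of a nitrile imine to an alkene.

Two bonds form: C4-C1 and N2-C3. C4-N5, drawn triple, drops to a double bond, and C1-C3, drawn double, drops to a single bond. One molecule, `[CH:4]#[N+:5][NH-:2]`, is the nitrile imine: C4 carries one hydrogen, N5 carries the formal positive charge, and N2, also with one hydrogen, carries the formal negative charge. The other, `[CH2:3]=[CH:1]COC`, is a terminal alkene: C3 is a methylene end, and C1 carries one hydrogen and a methoxymethyl group. The product, `COC[C@H:1]1[CH:4]=[N:5][NH:2][CH2:3]1`, is a neutral five-membered ring of C1, C4, N5, N2 and C3. C1 is a stereocentre there, drawn as a single configuration.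

Every barrier is taken from the separated molecules; every barrier here is an electronic energy at B3LYP-D3(BJ)/def2-SVP; no structure was relaxed in a solvent model: each such model acts on the gas-phase geometries as they are. The barrier of this step is 3.6 kcal/mol in the gas phase, 5.3 kcal/mol in a conductor-like polarizable continuum model of toluene; the shift with the change of medium is +1.7 kcal/mol. Taking the 217 counted steps of the class together, the shifts centre on a median of +1.2 kcal/mol, with eight of ten inside +0.8 kcal/mol to +1.7 kcal/mol; this step is one of the counted; it lies at the upper edge of that span. For a further step that belongs to this class, its barrier in the gas phase plus 1.2 kcal/mol stands for the one in the conductor-like model of toluene, in most cases within 0.5 kcal/mol (so far does the span reach from its median); the margin is on the shift alone, not on how true the continuum model is. For the step at hand, 3.6 kcal/mol plus 1.2 kcal/mol gives 4.8 kcal/mol, while the conductor-like model of toluene gives 5.3 kcal/mol; the gap, 0.5 kcal/mol, lies inside the margin; with nothing added the gap would be 1.7 kcal/mol.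

How often such an estimate holds was counted on some computed cases of the class; for further cases it may hold less often.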